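`C[C:9](=[CH2:2])[C:6](F)=[CH2:4].FC(F)[CH:8]=[O:7]`

I begin with the ring of six atoms where the bonds change, C4, C6, C9, C2, O7 and C8, and I read it off `C[C:9](=[CH2:2])[C:6](F)=[CH2:4].FC(F)[CH:8]=[O:7]>>C[C:9]1=[C:6](F)[CH2:4][C@H:8](C(F)F)[O:7][CH2:2]1`. The diene is `[CH2:2]=[C:9](C)[C:6](=[CH2:4])F`. It brings C4, C6, C9 and C2. The aldehyde `[O:7]=[CH:8]C(F)F` brings C8 and O7. Two bonds form: C4-C8 and C2-O7. C8-O7 drops to a single bond. C4-C6 drops to a single bond. C9-C2 drops to a single bond. C6-C9 rises to a double bond.

The second reaction is `C[C:9](=[CH2:2])[C:6](F)=[CH2:4].N#Cc1cccc([CH:8]=[O:7])c1>>C[C:9]1=[C:6](F)[CH2:4][C@H:8](c2cccc(C#N)c2)[O:7][CH2:2]1`. Its diene is the same. Its aldehyde is `N#Cc1cccc([CH:8]=[O:7])c1`. The one change is the group on C8: difluoromethyl in one member, 3-cyanophenyl in the other. That group sits directly on a ring atom that takes on a new bond.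

I write down what is open. How high is each barrier? How far has each new bond come at each transition state? How evenly do the two change? Where does each reaction end?

The barrier comes first. The setting, unless another is named: electronic energy, ωB97M-V/def2-TZVP//B3LYP-D3(BJ)/def2-SVP, the gas phase, with a barrier measured from the separated molecules. For this pair, from the difluoromethyl member to the 3-cyanophenyl member the barrier in electronic energy above the separated molecules at ωB97M-V/def2-TZVP//B3LYP-D3(BJ)/def2-SVP in the gas phase goes up by 3.9 kcal/mol, from 19.0 kcal/mol to 22.9 kcal/mol.

I go to the transition states now. By bond order is meant the Wiberg bond order in the IAO basis, at B3LYP-D3(BJ)/def2-SVP. The group stands on C8. The bond to ask about next is C4-C8. How far has it come, and how far have the two forming bonds come on average? The two members are about the same in the mean share of their change in bond order that the two forming bonds have made and the share of its change in bond order that C4-C8 has made, all at the transition state.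

I take that as it stands and move on to C2-O7, the bond that closes the ring at oxygen. How far has this one come in each member? The share of its change in bond order that C2-O7 has made at the transition state of the difluoromethyl member, 29%, is smaller than that at the transition state of the 3-cyanophenyl member, 39%.

Inside the difluoromethyl member, I set the two forming bonds against each other. At the transition state of the difluoromethyl member, C4-C8 is further along than C2-O7.

How evenly do the two bonds change in each member? The synchronicity at the transition state of the difluoromethyl member, 0.75, is smaller than that at the transition state of the 3-cyanophenyl member, 0.89.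

Now the ends of the two paths. The ring closes to `CC1=C(F)C[C@H](C(F)F)OC1` in one member and to `CC1=C(F)C[C@H](c2cccc(C#N)c2)OC1` in the other. Where does each step end, counted from its separate molecules? The reaction energy in electronic energy between the separate, relaxed molecules of the two sides at ωB97M-V/def2-TZVP//B3LYP-D3(BJ)/def2-SVP in the gas phase for the 3-cyanophenyl member, -25.9 kcal/mol, is higher than that for the difluoromethyl member, -34.1 kcal/mol.

Another pair of barriers remains, from the geometry calculation. The barrier in electronic energy above the separated molecules at B3LYP-D3(BJ)/def2-SVP in the gas phase for the difluoromethyl member, 12.7 kcal/mol, is lower than that for the 3-cyanophenyl member, 17.3 kcal/mol.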